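The forecaster thought first of the six-membered ring in the reactant. The step as drawn runs `COC(=O)O[C:4]1=[CH:9][C@H:6](c2ccccc2)[O:8][C:1](=O)[CH2:2]1>>COC(=O)O[C:4](/[CH:9]=[CH:6]\c1ccccc1)=[CH2:2].O=[C:1]=[O:8]`.

As drawn, from left to right, this step is a retro-hetero-Diels-Alder loss of carbon dioxide from a 3,6-dihydro-2-pyranone to a diene.

What do the structures themselves settle? The ring runs from C4 through C9, C6, O8, C1 and C2 back to C4. C4 carries the oxygen of the methyl carbonate group, C6 carries a phenyl group, C1 is the carbonyl carbon and C2 is a methylene. C2-C1 and C6-O8 break, and C1 and O8 leave as carbon dioxide. O8-C1 rises to a double bond. C2-C4 and C9-C6 each rise to a double bond, while C4-C9 drops to a single bond.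

Which of the two breaking bonds should run ahead? The forecaster reasoned that stretching C6-O8 would build positive charge at C6 for the phenyl group to spread out. It argued that O8 would take on negative charge that the adjacent carbonyl could stabilise. The forecaster judged that C2-C1 would get no comparable help from the plain methylene C2. It reasoned, mistakenly, that only the enol carbonate on C4 could relay some of the charge; in fact a charge at C2 would spread to C9, not into the carbonate group on the middle carbon of that allyl unit. One would then expect C6-O8 to stand noticeably longer than C2-C1 at the saddle point.

Where on the path should that saddle point lie? The forecaster reasoned that the favourable loss of carbon dioxide and a diene conjugated through to the phenyl group would pull it toward the middle. It expected a central transition state.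

How high should the climb be? The forecaster reasoned that benzylic and enol-carbonate stabilisation should trim the barrier below that of an unsubstituted lactone.

What does the calculation find at the saddle point? The optimised structure has a single imaginary frequency of 437i cm-1. Take the carbon-carbon bond: the two structures have C2-C1 at 1.52 Å at the reactant end of the path and C2-C1 at 1.75 Å at the transition state. The forecast of 2.05 Å for C2-C1 came out 0.30 Å too long.

The carbon-oxygen bond comes next, with C6-O8 at 1.45 Å at the reactant end of the path and C6-O8 at 2.29 Å at the transition state. For this bond, the forecast of 2.20 Å for C6-O8 came out 0.09 Å too short, which counts as a hit.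

Bond orders are Wiberg bond orders in the IAO basis and charges are IAO charges, at B3LYP-D3(BJ)/def2-SVP. How far has each bond come? The ring at the saddle point shows C2-C1 with a bond order of 0.64 at the transition state and C6-O8 with a bond order of 0.20. The bonds that stay carry C2-C4 with a bond order of 1.23, C9-C6 with a bond order of 1.44 and C4-C9 with a bond order of 1.39. Measured against the whole change, C2-C1 stands at 33% of its change in bond order, and C6-O8 stands at 77% of its change in bond order. The two breaking bonds have made 55% of their change in bond order on average. The blind forecast that the transition state would be central holds: the transition state is central.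

What of the motion across the saddle point and the path as a whole? In that motion, of the stretching of the two breaking bonds in the imaginary mode, C2-C1 makes up 58%. The path runs in one stage.

What remains is the energy. What follows is enthalpy at B3LYP-D3(BJ)/def2-TZVP on geometries from B3LYP-D3(BJ)/def2-SVP in the gas phase wherever nothing else is named, with each barrier counted from the minimum at the reactant end of the path. The step has a reaction energy of -6.8 kcal/mol in enthalpy between the minima at the two ends of the path at B3LYP-D3(BJ)/def2-TZVP//B3LYP-D3(BJ)/def2-SVP in the gas phase. For the climb itself, with the saddle point and the minima on both sides kept as optimised at B3LYP-D3(BJ)/def2-SVP, the barrier in enthalpy above the minimum at the reactant end of the path in the gas phase comes to 34.1 kcal/mol at B3LYP-D3(BJ)/def2-SVP, 43.8 kcal/mol at M06-2X/6-31G(d), 41.8 kcal/mol at M06-2X/def2-TZVP, 36.9 kcal/mol at PBE0-D3(BJ)/def2-TZVP and 30.8 kcal/mol at B3LYP-D3(BJ)/def2-TZVP. The blind forecast of 33.0 kcal/mol for the barrier in enthalpy above the minimum at the reactant end of the path at B3LYP-D3(BJ)/def2-TZVP//B3LYP-D3(BJ)/def2-SVP in the gas phase came out 2.2 kcal/mol too high.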